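I read the groups off the structures, so I write the step down: `C/[N:4]=[C:3](\c1ccc([N+](=O)[O-])cc1)[N:1]=[N+:2]=[N-:5]>>C[n:4]1[c:3](-c2ccc([N+](=O)[O-])cc2)[n:1][n:2][n:5]1`. C3 is my centre. It has three neighbours: N4, N1 and a carbon of a phenyl ring. That ring has a nitro group in the para position. N4 carries a methyl group and is joined to C3 by a double bond. N1 is joined to C3 by a single bond, and it begins a chain of three nitrogen atoms: N1, N2, N5. In that chain N2 has a formal plus charge and N5 a formal minus charge. N5 is the open end of the chain, with one neighbour only.

Now the right-hand side. The methyl group is still on N4. The aryl ring is still on C3. The nitro group is the same on both sides. The formal charges of the chain are gone. The drawn product has a five-membered ring of four nitrogen atoms and one carbon atom.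

The step drawn here, read from left to right, is an azide-tetrazole ring closure.

I count the changes. One bond forms: N4-N5. Nothing breaks as drawn. Three other bonds change in order, with the product read in its Kekulé form, and I list them by name: C3-N1, N4-C3 and N1-N2. All three lie in the new ring of the drawn product.

So I have my questions. How high is the barrier? Where on the path does the transition state lie? In how many stages do the bonds change? And what does the N4-N5 distance look like at points along the way?

I need a footing for the numbers. Barriers are counted from the minimum at the reactant end of the path; unless something else is named they are given in electronic energy, in the gas phase, at B3LYP-D3(BJ)/def2-SVP. I also fix my terms for the bonds: the charges are IAO charges and the bond orders are of Wiberg's kind, in the IAO basis.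

I start the walk at the gap between N4 and N5, the two atoms of the new bond. At 26% of the stretch of the path in which the bonds change the electronic energy at B3LYP-D3(BJ)/def2-SVP in the gas phase is 13.1 kcal/mol above the minimum at the reactant end of the path, with N4-N5 at 2.26 Å (bond order 0.27).

Now I locate the saddle point. The transition state comes at 32% of the stretch of the path in which the bonds change. Judged by how far the bond changes have come, the transition state is early.

How high is that saddle point? The calculation assigns the transition state a barrier of 13.2 kcal/mol in electronic energy above the minimum at the reactant end of the path at B3LYP-D3(BJ)/def2-SVP in the gas phase, and beside it stands a barrier of 14.0 kcal/mol in electronic energy above the minimum at the reactant end of the path at ωB97M-V/def2-TZVP//B3LYP-D3(BJ)/def2-SVP in the gas phase.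

I move on to the number of stages. Along the path the bonds change in one stage.

Where on the stretch does the new bond reach the middle of its change? N4-N5 is half changed at 59% of the stretch of the path in which the bonds change.

I go on along the path and look at the same two atoms once more, now towards the close of the stretch. At 96% of the stretch of the path in which the bonds change the electronic energy at B3LYP-D3(BJ)/def2-SVP in the gas phase is 11.0 kcal/mol below the minimum at the reactant end of the path, with N4-N5 at 1.45 Å (bond order 1.11). The point at 96% of that stretch is not the path's end: its energy stands 6.6 kcal/mol above the minimum at the product end of the path. The calculation finds a reaction energy in electronic energy between the minima at the two ends of the path at B3LYP-D3(BJ)/def2-SVP in the gas phase that comes to -17.6 kcal/mol.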